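`C[C:6](=[O:7])[C@@H:5](c1ccncc1)[SiH:8](C)C`

On the left-hand structure, C5 carries a hydrogen, a pyridine ring and a dimethylsilyl group through Si8, and it stands next to the carbonyl carbon C6, which bears a methyl group and the oxygen O7. The reaction as drawn is `C[C:6](=[O:7])[C@@H:5](c1ccncc1)[SiH:8](C)C>>C/[C:6]([O:7][SiH:8](C)C)=[CH:5]\c1ccncc1`. The step drawn here, read from left to right, is a 1,3-shift of a silyl group from carbon to oxygen. The new bond Si8-O7 forms, Si8-C5 breaks, C5-C6 rises to a double bond and C6-O7 drops to a single bond.

The forecaster reasoned that a stronger silicon-oxygen bond would repay the silicon-carbon bond given up. It thought that losing the carbonyl group would take back part of that gain. It expected conjugation of the new double bond with the pyridine ring to favour the product further. The forecaster concluded that the balance would stay clearly favourable. For the barrier, the forecaster expected a concerted shift between carbon and oxygen to be costly. It reasoned that silicon would tolerate a hypervalent geometry. It expected the pyridine ring on C5 to stabilise partial carbanionic character at that carbon. It thought that the small dimethylsilyl group would hinder the shift slightly.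

What follows is electronic energy at ωB97M-V/def2-TZVP on geometries from B3LYP-D3(BJ)/def2-SVP in the gas phase wherever nothing else is named, with each barrier counted from the reactant at its lowest located minimum. In the calculation, the climb to the saddle point comes out as a 27.1 kcal/mol barrier in electronic energy above the reactant at its lowest located minimum at ωB97M-V/def2-TZVP//B3LYP-D3(BJ)/def2-SVP in the gas phase. The blind forecast of 28.0 kcal/mol for the barrier in electronic energy above the reactant at its lowest located minimum at ωB97M-V/def2-TZVP//B3LYP-D3(BJ)/def2-SVP in the gas phase came out 0.9 kcal/mol too high, which counts as a hit.

The same structures can be taken through other levels. Keeping the structures of the saddle point and of the minima on both sides as B3LYP-D3(BJ)/def2-SVP gave them, the barrier in electronic energy above the reactant at its lowest located minimum in the gas phase is 30.1 kcal/mol at B3LYP-D3(BJ)/def2-SVP, 27.6 kcal/mol at M06-2X/def2-TZVP, 26.6 kcal/mol at PBE0-D3(BJ)/def2-TZVP, 29.5 kcal/mol at ωB97X-D/def2-TZVP and 27.1 kcal/mol at ωB97M-V/def2-TZVP. The comparison can then go level by level. Set against B3LYP-D3(BJ)/def2-SVP, M06-2X/def2-TZVP//B3LYP-D3(BJ)/def2-SVP lowers the barrier, counted from the reactant at its lowest located minimum, by 2.5 kcal/mol, both in electronic energy in the gas phase. Likewise, set against B3LYP-D3(BJ)/def2-SVP, PBE0-D3(BJ)/def2-TZVP//B3LYP-D3(BJ)/def2-SVP lowers the barrier, counted from the reactant at its lowest located minimum, by 3.5 kcal/mol, both in electronic energy in the gas phase. For the remaining level, set against B3LYP-D3(BJ)/def2-SVP, ωB97X-D/def2-TZVP//B3LYP-D3(BJ)/def2-SVP moves the barrier, counted from the reactant at its lowest located minimum, by 0.6 kcal/mol, which counts as about the same, both in electronic energy in the gas phase.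

The continuum models come last. Going from the gas phase to a conductor-like polarizable continuum model of acetonitrile at B3LYP-D3(BJ)/def2-SVP, in electronic energy, moves the barrier, counted from the reactant at its lowest located minimum, by 0.4 kcal/mol, which counts as about the same, and going from the gas phase to the SMD (solvation model based on density) continuum model of acetonitrile at B3LYP-D3(BJ)/def2-SVP, in electronic energy, moves the barrier, counted from the reactant at its lowest located minimum, by 0.1 kcal/mol, which counts as about the same. In the second pair, going from the gas phase to a conductor-like polarizable continuum model of toluene at B3LYP-D3(BJ)/def2-SVP, in electronic energy, moves the barrier, counted from the reactant at its lowest located minimum, by 0.1 kcal/mol, which counts as about the same, and going from the gas phase to the SMD (solvation model based on density) continuum model of toluene at B3LYP-D3(BJ)/def2-SVP, in electronic energy, moves the barrier, counted from the reactant at its lowest located minimum, by 0.1 kcal/mol, which counts as about the same.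

What remains is where the step leads. The path closes with a -11.9 kcal/mol reaction energy in electronic energy between the minima at the two ends of the path at ωB97M-V/def2-TZVP//B3LYP-D3(BJ)/def2-SVP in the gas phase. Its ends also show a -10.9 kcal/mol reaction energy in electronic energy between the minima at the two ends of the path at B3LYP-D3(BJ)/def2-SVP in the gas phase. The separate molecules show a -9.8 kcal/mol reaction energy in electronic energy between the separate, relaxed molecules of the two sides at ωB97M-V/def2-TZVP//B3LYP-D3(BJ)/def2-SVP in the gas phase. The blind forecast of -18.0 kcal/mol for the reaction energy in electronic energy between the separate, relaxed molecules of the two sides at ωB97M-V/def2-TZVP//B3LYP-D3(BJ)/def2-SVP in the gas phase came out 8.2 kcal/mol too low.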